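`C[C:6](=[CH2:7])[C-:8](c1cccc([N+](=O)[O-])c1)[N+:1](C)=[CH2:2]>>C[C:6]1=[C:8](c2cccc([N+](=O)[O-])c2)[N:1](C)[CH2:2][CH2:7]1`

`CCC[C-:8]([C:6](C)=[CH2:7])[N+:1](C)=[CH2:2]>>CCC[C:8]1=[C:6](C)[CH2:7][CH2:2][N:1]1C`

The pair shown is made of two reactions of a single class: each time, from left to right as drawn, a 1,5-electrocyclisation of a C-vinyl azomethine ylide.

The 3-nitrophenyl member and the propyl member share one labelled skeleton, and the same atoms carry the same bonding changes in both. On the left-hand side of each stands an open chain of five heavy atoms, C2, N1, C8, C6 and C7. N1 bears a methyl group and a formal positive charge, and it is doubly bonded to the methylene end C2. C8 bears a formal negative charge. C6 bears a methyl group and is doubly bonded to the methylene end C7. On the right-hand side of each stands a neutral ring of five atoms, one of them nitrogen. The right-hand side has one bond that the left-hand side lacks: C2-C7 forms, and this new bond closes the ring through N1, C8 and C6. N1-C2 drops to a single bond, and C6-C7 drops to a single bond. C8-C6 rises to a double bond. The formal charges on N1 and C8 are gone. The one group that is changed stands on C8 on each side, on an atom whose bonds change. In the 3-nitrophenyl member a benzene ring is joined to C8 through one ring carbon, and its nitro group lies further off, meta to that carbon. In the propyl member an unbranched chain of three carbons is joined to C8 through its terminal carbon.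

Reaction energies are ranked with their signs, the more negative being the lower, and not ranked at 1.0 kcal/mol or less apart; a reaction energy is, for both members, the difference between the reactant and the product, each at its lowest located minimum, left-hand side subtracted from right-hand side; the same structures, those optimised at B3LYP-D3(BJ)/def2-SVP, are used at both levels; gas phase and electronic energy are common to the four reaction energies.

At B3LYP/def2-SVP, -43.6 kcal/mol is computed as the reaction energy of the 3-nitrophenyl member, -45.5 kcal/mol as that of the propyl member, so that the propyl member lies 1.9 kcal/mol lower.

For the reaction energy at B3LYP-D3(BJ)/def2-SVP the calculation returns -42.6 kcal/mol for the 3-nitrophenyl member and -45.6 kcal/mol for the propyl member: a difference of 3.0 kcal/mol, and the propyl member lies lower.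

The difference, the propyl member's reaction energy less the 3-nitrophenyl member's, is itself a reaction energy: that of a formal exchange, the propyl member's reaction run forwards and the 3-nitrophenyl member's run backwards.

On going from B3LYP/def2-SVP to B3LYP-D3(BJ)/def2-SVP the reaction energy of the 3-nitrophenyl member shifts by +1.0 kcal/mol, the one of the propyl member by -0.1 kcal/mol; the difference was -1.9 kcal/mol and becomes -3.0 kcal/mol: a change of 1.1 kcal/mol.

For this class the count runs over 154 pairs, which draw on 112 reactions: signs aside, the median is 0.6 kcal/mol for a reaction energy's shift and 0.2 kcal/mol for a difference's change, and 0.8 kcal/mol bounds the change in eight pairs out of ten; 129 pairs can be ranked at B3LYP/def2-SVP, and at B3LYP-D3(BJ)/def2-SVP the ranking is unchanged in 126, reversed in none and lost, as too close, in 3; the pairs counted for the class include this pair.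

On a further pair from this class, carry the difference at B3LYP/def2-SVP over unchanged; eight times out of ten the difference at B3LYP-D3(BJ)/def2-SVP lies within 0.8 kcal/mol of that; in 126 of the 129 ranked pairs the lower member stays the same; single reaction energies are shifted at least twice as much, 0.6 kcal/mol against 0.2 kcal/mol in the median; whether either level is right in itself, these counts do not say.

Carried over unchanged, this pair's difference would be off by 1.1 kcal/mol, outside the 0.8 kcal/mol allowed; the propyl member stays the lower member, at B3LYP/def2-SVP and at B3LYP-D3(BJ)/def2-SVP.

How often such an estimate holds was counted on some computed cases of the class; for further cases it may hold less often.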